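What changes between the two sides of this step, atom by atom?

Start with the groups at the reacting atoms, in the reaction as drawn: `COC/[N:4]=[C:8](\C)[O:1][c:3]1ccccc1>>COC[N:4]([C:8](C)=[O:1])[c:3]1ccccc1`. The step drawn here, read from left to right, is a Chapman rearrangement.

On the left stands an imidate. Its nitrogen, N4, carries a methoxymethyl group and is joined to C8 by a double bond. C8 carries a methyl group and the oxygen O1. O1 links C8 to C3, a carbon of a phenyl ring; C3 bears no hydrogen, and its other two neighbours are ring carbons.

On the right stands an amide, with C8 as its carbonyl carbon and O1 as its carbonyl oxygen. N4 there bears the methoxymethyl group and the phenyl ring beside C8.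

C3-N4 is the new bond on the product side, and C3-O1 is gone: the ring carbon C3 passes from O1 to N4. O1-C8 rises to a double bond, and C8-N4 drops to a single bond. Both molecules are neutral, and neither has a formal charge on any atom. The two sides hold the same atoms, which makes them isomers.

Electronic energies in the gas phase are used throughout; reaction energies are differences between the reactant and the product, each at its lowest located minimum; one set of geometries, optimised at B3LYP-D3(BJ)/def2-SVP, serves both levels. This step's reaction energy reads -19.3 kcal/mol at B3LYP/def2-SVP and -21.4 kcal/mol at B3LYP-D3(BJ)/def2-SVP; that is a shift of -2.1 kcal/mol. In this class, with 151 steps counted, shifts run from -3.4 kcal/mol to -1.7 kcal/mol in eight cases of ten, with a median of -2.4 kcal/mol; among those counted, this step lies inside that span. On a further step of the class, the class's rule gives that step's reaction energy at B3LYP-D3(BJ)/def2-SVP as the one at B3LYP/def2-SVP less 2.4 kcal/mol, usually to within 1.0 kcal/mol, that span's farthest reach from its median; that margin is on the change of level alone. This step by the rule: -19.3 kcal/mol less 2.4 kcal/mol comes to -21.7 kcal/mol, against -21.4 kcal/mol at B3LYP-D3(BJ)/def2-SVP, 0.3 kcal/mol away, inside the margin.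

How often such an estimate holds was counted on some computed cases of the class; for further cases it may hold less often.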